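Let us start from what stands on the board. The reactant is `C=N[C:6](C)([CH3:8])[CH2:7][CH:3]=[O:2]`. C6 is a carbon with four carbon or nitrogen neighbours: the imine nitrogen, a spectator methyl group, the methyl carbon C8 with its hydrogen H8, and the methylene carbon C7. C7 leads on to the aldehyde carbon C3, which carries O2. Counting round O2, C3, C7, C6, C8 and H8, we find the ring of six reacting atoms. The products are `[OH:2][CH:3]=[CH2:7]` and `C=N[C:6](C)=[CH2:8]`. To get there, O2-H8 forms, while C8-H8 breaks and C6-C7 breaks. On the drawing C6-C8 rises to a double bond, C3-C7 rises to a double bond, and C3-O2 drops to a single bond.

What would one expect without any number at hand? The forecaster pictured a retro-ene fragmentation through this ring and expected a single smooth event in one stage. The forecaster reasoned that a strong carbon-carbon bond would have to stretch while the hydrogen sits between carbon and oxygen, so the climb should be demanding. It thought that the imine group next to the growing C6-C8 double bond should help somewhat, and that the substituted C6 should let go of C7 more willingly. The forecaster argued that an enol among the products should make the step uphill, so the transition state should be late. The forecaster also expected the carbon-carbon bond to lose its character first, since that loosening would prepare C8 to give up its hydrogen, and it thought that the hydrogen transfer would complete afterwards.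

Now we walk the path. Two conventions before any value goes on the board: the level is B3LYP-D3(BJ)/def2-SVP in the gas phase and the energies are given in electronic energy, unless something else is named; a barrier is counted from the minimum at the reactant end of the path. Also, the bond orders are of Wiberg's kind, in the IAO basis.

We look at the three bonds that form or break, near the reactant end of the stretch. 1% into the stretch of the path in which the bonds change, the electronic energy at B3LYP-D3(BJ)/def2-SVP in the gas phase stands at 11.8 kcal/mol above the minimum at the reactant end of the path; O2-H8 is 2.01 Å long (bond order 0.03), C8-H8 is 1.09 Å long (0.93), C6-C7 is 1.78 Å long (0.86).

Next we keep our eyes on the hydrogen between C8 and O2, and on the gap between C6 and C7, and go on to the top of the profile. The transition state comes at 75% of the stretch of the path in which the bonds change. There, 75% into the stretch of the path in which the bonds change, the electronic energy at B3LYP-D3(BJ)/def2-SVP in the gas phase stands at 49.7 kcal/mol above the minimum at the reactant end of the path; O2-H8 is 1.35 Å long (bond order 0.32), C8-H8 is 1.27 Å long (0.55), C6-C7 is 2.76 Å long (0.18).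

How do the three bonds stand against each other at that place? At the transition state, C6-C7 is further along than C8-H8, and C8-H8 and O2-H8 are about equally far along at the transition state.

For the whole path we can mark where each bond passes its midpoint. C6-C7 reaches half of its change at 45% of the stretch of the path in which the bonds change. For the bond from carbon to hydrogen, C8-H8 reaches half of its change at 76% of that stretch. The sequence: the blind forecast that C6-C7 would change before C8-H8 along the path holds: along the path C8-H8 lags behind C6-C7.

As to the number of stages, the forecast that the path would run in one stage holds: the path has a single stage.

Where the saddle point lies among the bond changes is the next entry: the forecast that the transition state would be late does not hold: judged by how far the bond changes have come, the transition state is central.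

That leaves the height. The path's own top corresponds to a 49.7 kcal/mol barrier in electronic energy above the minimum at the reactant end of the path at B3LYP-D3(BJ)/def2-SVP in the gas phase. On the same geometries the second method yields a 58.3 kcal/mol barrier in electronic energy above the minimum at the reactant end of the path at ωB97M-V/def2-TZVP//B3LYP-D3(BJ)/def2-SVP in the gas phase. The blind forecast of 47.0 kcal/mol for the barrier in electronic energy above the minimum at the reactant end of the path at B3LYP-D3(BJ)/def2-SVP in the gas phase lies 2.7 kcal/mol under the calculated value.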